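Student: This step has a barrier from two kinds of calculation; how far apart do they lie, and what do I allow for on a next step like it?

Tutor: Start with the drawing, `C[C:7](N)=[O:4].[H]/N=[CH:6]/[CH2:1][NH2:9]>>[NH:9]=[CH2:1].[H]/N=[CH:6]/[C:7](C)(N)[OH:4]`, where C7 carries a methyl group and an amino group beside its double bond to O4, and C1 stands between the imine carbon C6 and the amine nitrogen N9. In this step a carbon-carbon bond forms, a hydrogen-oxygen bond forms, a carbon-carbon bond breaks, a hydrogen-nitrogen bond breaks, a carbon-nitrogen single bond becomes a double bond and a carbon-oxygen double bond becomes a single bond; the steps of its class, steps that start from two molecules, taken from a public data set and computed anew, all share this pattern of bonds between the same elements. The sorting looks at the changing bonds and at which of them share an atom, at nothing beyond in the molecules; the members hold up to 10 non-hydrogen atoms.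

One molecule, `C[C:7](N)=[O:4]`, is acetamide. The other, `[H]/N=[CH:6]/[CH2:1][NH2:9]`, is a two-carbon chain with an imine at one end and a primary amine at the other, and H9 is one of the two hydrogens on N9. C1-C6 breaks, which parts the two carbons of the chain. C6-C7 forms, joining the imine carbon to the amide carbon. N9-H9 breaks and H9-O4 forms, which takes that hydrogen from nitrogen to oxygen. C1-N9 rises to a double bond and C7-O4 drops to a single bond. The reacting atoms form a ring of six atoms at the saddle point. New are methanimine, `C=N`, and `[H]/N=[CH:6]/[C:7](C)(N)[OH:4]`, in which C7 now bears a hydroxyl group and C6.

Geometries from B3LYP-D3(BJ)/def2-SVP; on them electronic energies in the gas phase, barriers from the separated molecules. From M06-2X/def2-TZVP to ωB97M-V/def2-TZVP this step's barrier goes from 70.5 kcal/mol to 73.0 kcal/mol: by +2.5 kcal/mol. In its class, 98 steps computed alike, the same change comes to +1.6 kcal/mol in the median and to between +0.6 kcal/mol and +2.7 kcal/mol in eight of ten: this step lies inside that span. Take the barrier at M06-2X/def2-TZVP of a next step computed alike and add the median of its class; the barrier at ωB97M-V/def2-TZVP should lie within 1.1 kcal/mol of that: eight of ten or more of the counted steps lay inside. If nothing is added, this step's barrier at M06-2X/def2-TZVP is 2.5 kcal/mol off the one at ωB97M-V/def2-TZVP; once the median is added the distance is 0.9 kcal/mol (the sum: 72.1 kcal/mol): within the allowance. This step belongs to the 98 steps counted.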